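Which bonds change in the step `COC(=O)[C:4](C(C)=O)=[N+:3]=[N-:6].c1coc([C:9]#[CH:5])c1>>COC(=O)[C@:4]1(C(C)=O)[N:3]=[N:6][CH:5]=[C:9]1c1ccco1`, how far have they come at the transition state, and how high is its barrier?

C4 is the carbon of the diazo unit and carries the methyl ester group and the acetyl group. N3 stands next to it, and N6 is the end of the unit. C9 carries the furan ring and is triple-bonded to C5, the terminal carbon with its hydrogen. As drawn, from left to right, this step is a 1,3-dipolar cycloaddition of a diazo compound to an alkyne. Partner A is `COC(=O)[C:4](=[N+:3]=[N-:6])C(C)=O`, which bears N3, C4 and N6, and partner B is `[CH:5]#[C:9]c1ccco1`, which bears C5 and C9.

Two bonds form, C4-C9 and N6-C5. The ring of the product has five atoms: C4, N3, N6, C5 and C9. C4-N3 drops to a single bond, and C9-C5 is drawn as a double bond in the product. C4 ends up with both carbonyl groups and two ring neighbours.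

The forecaster reasoned that the two carbonyl groups on C4 would lower the highest occupied orbital of partner A. It argued that the main orbital pairing would join the highest occupied orbital of partner B to the lowest unoccupied orbital of partner A. The forecaster assumed that the furan ring would concentrate the occupied orbital of the alkyne on C5, and it assumed that the unoccupied orbital of the dipole would be largest on N6. The forecaster concluded that N6-C5 should be further along than C4-C9 at the transition state, and that C4-C9 should be the longer of the two contacts. The forecaster thought that the alkyne would have to distort and the diazo group would have to bend, and it judged that the orbital match would be a reasonable one.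

Now the transition state. The saddle point shows lengths of 2.35 Å for C4-C9 and 2.02 Å for N6-C5 at the transition state. The forecast of 2.40 Å for C4-C9 is 0.05 Å longer than the calculated value and counts as a hit. At the nitrogen end, the forecast of 2.15 Å for N6-C5 is 0.13 Å longer than the calculated value and counts as a hit.

How far have the bonds come? By bond order is meant the Wiberg bond order in the IAO basis, by charge the IAO charge, at B3LYP-D3(BJ)/def2-SVP. The bond order of C4-C9 at the transition state, 0.26, is smaller than that of N6-C5, 0.41. C4-C9 stands at 26% of its change in bond order at the transition state, and N6-C5 stands at 35% of its change in bond order. The blind forecast that N6-C5 would be further along than C4-C9 at the transition state has the numbers leaning in its favour: they put N6-C5 ahead, though not by enough on every measure for a firm call. Among the bonds already present in the reactants, the saddle point has C4-N3 with a bond order of 1.21 at the transition state, C9-C5 with a bond order of 2.38 and N3-N6 with a bond order of 2.26.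

Where on the path does this point lie? On average the two forming bonds stand at 31% of their change in bond order, and this is an early transition state. Along the path the bonds change in one stage.

How high is the climb? The level is ωB97M-V/def2-TZVP//B3LYP-D3(BJ)/def2-SVP in the gas phase, the energies are given in electronic energy and a barrier is counted from the separated molecules, unless something else is named. Here the calculation gives a barrier of 26.1 kcal/mol at ωB97M-V/def2-TZVP//B3LYP-D3(BJ)/def2-SVP in the gas phase, in electronic energy, above the separated molecules. The blind forecast of 17.0 kcal/mol for the barrier in electronic energy above the separated molecules at ωB97M-V/def2-TZVP//B3LYP-D3(BJ)/def2-SVP in the gas phase lies 9.1 kcal/mol under the calculated value.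

What does a continuum solvent do to this climb? Going from the gas phase to the SMD (solvation model based on density) continuum model of acetonitrile at B3LYP-D3(BJ)/def2-SVP, in electronic energy, moves the barrier, counted from the separated molecules, by 0.2 kcal/mol: the two values count as about the same.

Where does the step end? The ring closes with a reaction energy of -43.1 kcal/mol at ωB97M-V/def2-TZVP//B3LYP-D3(BJ)/def2-SVP in the gas phase, in electronic energy, between the separate, relaxed molecules of the two sides.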